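The bonds to be made in `COC(=O)C[C:1]#[N+:5][S-:6].CCS[CH:4]=[CH2:2]>>CCS[C@@H:4]1[C:1](CC(=O)OC)=[N:5][S:6][CH2:2]1` are C1-C4 and S6-C2; none has to be broken outright, and C1-N5 and C4-C2 remain in the product at a reduced order. As drawn, from left to right, this step is a 1,3-dipolar cycloaddition of a nitrile sulfide to an alkene.

The nitrile sulfide is `COC(=O)C[C:1]#[N+:5][S-:6]`. Its reacting chain runs C1, N5, S6: C1 is joined to N5 by a triple bond as drawn, N5 bears the formal positive charge, and S6, at the end of the chain, bears the formal negative charge and has no other neighbour. Beyond the chain, C1 carries one substituent, a methylene group that links it to a methyl ester. The alkene is `[CH2:2]=[CH:4]SCC`, ethyl vinyl sulfide. Its two reacting atoms are unlike: C4 bears one hydrogen and the sulfur of an ethylthio group, and C2 is a methylene end with two hydrogens. That ethylthio sulfur is a different atom from S6, and none of its bonds is among those that change.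

The pairing of the ends is fixed by the labels. C1, the carbon end of the chain, meets C4, the substituted alkene carbon, and S6, the sulfur end, meets C2, the methylene end. C4-C2 drops to a single bond. What is new in the product, `CCS[C@H:4]1[CH2:2][S:6][N:5]=[C:1]1CC(=O)OC`, is a five-membered ring closed by C1-C4 and S6-C2, with a double bond from C1 to N5 and formal charges on neither N5 nor S6. C1 keeps its ester-bearing methylene group, and C4, with its hydrogen and ethylthio group, is now a stereocentre.

Electronic energies in the gas phase, barriers from the complex of the two partners; both levels on geometries from B3LYP-D3(BJ)/def2-SVP. From the separated molecules this step's barrier at B3LYP-D3(BJ)/def2-SVP reads 1.5 kcal/mol; they first bind to a complex 11.3 kcal/mol below them, and from that complex the barriers here are counted. The depth of the complex is no sharp number here: in a double-zeta basis close partners borrow each other's basis functions, and that lowers both the complex and the transition state by a few kcal/mol against the separated molecules. Between B3LYP-D3(BJ)/def2-SVP and B3LYP-D3(BJ)/def2-TZVP this step's barrier moves by +1.3 kcal/mol: from 12.8 kcal/mol to 14.1 kcal/mol. Over 667 steps of the class, computed alike, that change has a median of +0.7 kcal/mol; its middle eight tenths run from +0.1 kcal/mol to +1.1 kcal/mol: this step lies over the upper end of that span. Add the class's median to a barrier at B3LYP-D3(BJ)/def2-SVP: in eight of ten or more of these steps the sum lay within 0.6 kcal/mol of the barrier at B3LYP-D3(BJ)/def2-TZVP; on a next step of the class allow for as much. This step's own sum, 13.5 kcal/mol, misses its barrier at B3LYP-D3(BJ)/def2-TZVP by 0.6 kcal/mol: within the allowance; the allowance is the longer of the span's two sides, so a step beyond the span's nearer end can still lie within the allowance; taken as it is, the barrier at B3LYP-D3(BJ)/def2-SVP misses that at B3LYP-D3(BJ)/def2-TZVP by 1.3 kcal/mol; this step is itself among the 667 steps counted.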